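In `C[CH:2]=[C:4]=O`, C2 carries a methyl group and a hydrogen and is double-bonded to C4, which holds the ketene oxygen. In `FC=[C:5]=[O:7]`, C5 is double-bonded to O7 and to a carbon bearing fluorine and a hydrogen, so the fluorine stands next to C5 and not on it. Two bonds form, C2-C5 and C4-O7. C2-C4 drops to a single bond, and C5-O7 drops to a single bond. The drawn product `C[C@@H]1C(=O)O/C1=C/F` holds a four-membered ring with one oxygen in it. In `C[C@@H:2]1[C:4](=O)[O:7]/[C:5]1=C/F`, C4 keeps its own oxygen as a carbonyl group, and the fluorine-bearing carbon stays outside the ring, double-bonded to C5.

As drawn, from left to right, this step is a [2+2] cycloaddition of two ketenes to a 4-alkylidene beta-lactone (the diketene type).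

One saddle point carries several numbers under the name of barrier. How high is it? From which starting point is it counted? What becomes of the number when the structures stay and the level changes, and when a continuum surrounds the molecules?

The convention of this discussion comes first: the level is ωB97M-V/def2-TZVP//B3LYP-D3(BJ)/def2-SVP in the gas phase and the energies are given in electronic energy, unless something else is named; a barrier is counted from the separated molecules. For this saddle point the calculation finds a barrier in electronic energy above the separated molecules at ωB97M-V/def2-TZVP//B3LYP-D3(BJ)/def2-SVP in the gas phase that comes to 8.9 kcal/mol. The second count stands beside it as a barrier in electronic energy above the complex of the two partners at ωB97M-V/def2-TZVP//B3LYP-D3(BJ)/def2-SVP in the gas phase that comes to 11.7 kcal/mol.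

How far apart do the two zeros lie at the level of the geometries? Counted from the complex of the two partners the barrier in electronic energy at B3LYP-D3(BJ)/def2-SVP in the gas phase is 5.3 kcal/mol higher than counted from the separated molecules. Keep basis-set superposition in mind: with a double-zeta basis, partners that sit close use each other's basis functions, so the complex and the saddle point both come out a few kcal/mol too low relative to the separated molecules.

The discussion now leaves the zeros and keeps the structures. Which numbers do the other levels give for them? With the saddle point and the minima on both sides kept as optimised at B3LYP-D3(BJ)/def2-SVP, the barrier in electronic energy above the separated molecules in the gas phase comes to 6.7 kcal/mol at B3LYP-D3(BJ)/def2-SVP, 9.1 kcal/mol at B3LYP-D3(BJ)/def2-TZVP, 5.2 kcal/mol at PBE0-D3(BJ)/def2-TZVP, 8.9 kcal/mol at ωB97X-D/6-311+G(d,p) and 8.9 kcal/mol at ωB97M-V/def2-TZVP.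

Each shift against the level of the geometries can also be stated by itself. Set against B3LYP-D3(BJ)/def2-SVP, B3LYP-D3(BJ)/def2-TZVP//B3LYP-D3(BJ)/def2-SVP raises the barrier, counted from the separated molecules, by 2.4 kcal/mol, both in electronic energy in the gas phase. In the same comparison, set against B3LYP-D3(BJ)/def2-SVP, PBE0-D3(BJ)/def2-TZVP//B3LYP-D3(BJ)/def2-SVP lowers the barrier, counted from the separated molecules, by 1.5 kcal/mol, both in electronic energy in the gas phase. The third shift has the same form: set against B3LYP-D3(BJ)/def2-SVP, ωB97X-D/6-311+G(d,p)//B3LYP-D3(BJ)/def2-SVP raises the barrier, counted from the separated molecules, by 2.2 kcal/mol, both in electronic energy in the gas phase.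

What does a continuum around the molecules do to the count? Two solvents were treated, each with two models. For the first solvent, going from the gas phase to a conductor-like polarizable continuum model of acetonitrile at B3LYP-D3(BJ)/def2-SVP, in electronic energy, lowers the barrier, counted from the separated molecules, by 6.0 kcal/mol. With its second model, going from the gas phase to the SMD (solvation model based on density) continuum model of acetonitrile at B3LYP-D3(BJ)/def2-SVP, in electronic energy, lowers the barrier, counted from the separated molecules, by 6.4 kcal/mol. For the other solvent, going from the gas phase to a conductor-like polarizable continuum model of toluene at B3LYP-D3(BJ)/def2-SVP, in electronic energy, lowers the barrier, counted from the separated molecules, by 3.2 kcal/mol. Its second model completes the set: going from the gas phase to the SMD (solvation model based on density) continuum model of toluene at B3LYP-D3(BJ)/def2-SVP, in electronic energy, lowers the barrier, counted from the separated molecules, by 2.9 kcal/mol.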